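`[CH:1]#[N+:4][S-:7].CC(C)OC(=O)[CH:9]=[CH2:2]`

Student: Which bonds change when these two molecules react, and what barrier do two kinds of calculation give for the step?

Tutor: The drawing puts an ester group on C9 of the alkene and a single hydrogen on C1 of the nitrile sulfide: `[CH:1]#[N+:4][S-:7].CC(C)OC(=O)[CH:9]=[CH2:2]>>CC(C)OC(=O)[C@H:9]1[S:7][N:4]=[CH:1][CH2:2]1`.

As drawn, from left to right, this step is a 1,3-dipolar cycloaddition of a nitrile sulfide to an alkene.

Take the nitrile sulfide as a chain of three atoms. C1 stands at one end and carries its hydrogen and no other group. N4 is the middle atom, with a formal positive charge, joined to C1 by a triple bond. S7 stands at the other end, with a formal negative charge and N4 as its one neighbour. The alkene has two unlike ends. C2 is a methylene end with two hydrogens and no further group. C9 carries one hydrogen and the ester group, whose carbonyl carbon is bonded directly to C9 and whose second oxygen holds the isopropyl group.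

Two bonds form between the molecules. C1-C2 joins the carbon end of the chain to the methylene end of the alkene, and S7-C9 joins the sulfur end to the carbon that carries the ester group. C2-C9 drops to a single bond. C1-N4, a triple bond in the reactant, is drawn as a double bond in the product, and the formal charges on N4 and S7 are gone. New in the product is a five-membered ring of S7, N4, C1, C2 and C9, in which C9 is a stereocentre bearing the ester group.

The geometries come from B3LYP-D3(BJ)/def2-SVP; the barriers, electronic energies in the gas phase, count from the complex of the two partners. The two molecules first bind to a complex that lies 7.8 kcal/mol below them at M06-2X/def2-TZVP; from the separated molecules the saddle point stands at 5.9 kcal/mol: the barriers here count from the complex, where the climb starts. This step's barrier reads 13.7 kcal/mol at M06-2X/def2-TZVP and 13.2 kcal/mol at ωB97M-V/def2-TZVP, a move by -0.5 kcal/mol. Among the 667 steps of its class computed alike the median move is -0.9 kcal/mol; between -1.5 kcal/mol and -0.3 kcal/mol lie eight of ten: this step lies inside that span. For a next step of this class computed alike: add the class's median to the barrier at M06-2X/def2-TZVP and allow for 0.6 kcal/mol: in eight of ten or more of these steps the sum lay that near the barrier at ωB97M-V/def2-TZVP. On this step itself 13.7 kcal/mol with the median added gives 12.8 kcal/mol, 0.4 kcal/mol from the 13.2 kcal/mol at ωB97M-V/def2-TZVP: within that allowance; taken as it is, the barrier at M06-2X/def2-TZVP misses that at ωB97M-V/def2-TZVP by 0.5 kcal/mol; this step is one of the 667 steps counted.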